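Notes to self, on a fork in one molecule. Start from `C[S@:4](=[O:9])[C:8](C)([CH3:5])CC1OCCO1`. Sulfur S4 is drawn with a double bond to O9, a methyl group and a single bond to C8. C8 has no hydrogen: it carries two methyl groups and a methylene group. That methylene group leads straight into a dioxolane ring. The ring has five atoms, two of them oxygen. Both oxygens sit on the ring carbon that is joined to the methylene group.

So O9 has two kinds of hydrogen within reach, both on carbons next to C8: those of the methyl groups and those of the methylene group. Both paths break C8-S4, and both put a hydrogen on O9. What differs is the carbon that gives the hydrogen up.

The methyl hydrogen path, as drawn, is `C[S@:4](=[O:9])[C:8](C)(CC1OCCO1)[CH3:5]>>C[S:4][OH:9].C[C:8](CC1OCCO1)=[CH2:5]`. Here the notation names one methyl carbon C5, so call its hydrogen H5. H5-O9 forms, H5-C5 breaks, C8-S4 breaks, S4-O9 drops to a single bond and C5-C8 rises to a double bond. The methylene hydrogen path, as drawn, is `C[S@@:4](=[O:9])[C:8](C)(C)[CH2:1]C1OCCO1>>C[S:4][OH:9].C[C:8](C)=[CH:1]C1OCCO1`. The reactant is drawn here as the mirror image of the one above, but either enantiomer can take either path. Now the methylene carbon is C1 and its hydrogen is H1. H1-O9 forms, H1-C1 breaks, C8-S4 breaks, S4-O9 drops to a single bond and C1-C8 rises to a double bond.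

Both paths release `C[S:4][OH:9]`, with S4 still carrying its methyl group. The partner molecule is where they part: `[CH2:5]=[C:8](C)CC1OCCO1` from the first path, with the double bond at the end of the chain, and `C[C:8](C)=[CH:1]C1OCCO1` from the second, with two methyl groups on C8 of the double bond.

The forecaster reasoned that a methyl group would rotate freely and that bringing H5 toward O9 would cost almost nothing. It reasoned that C5 would carry no large partner to press against the methyl groups on C8 or the methyl group on S4. The forecaster expected that the dioxolane ring would have to settle close to those same groups for H1 to reach O9. It thought that a more substituted alkene and a slightly more acidic H1 would pull toward the methylene hydrogen path. It judged that these two effects would not quite offset the penalty of that placement. The forecaster expected that the methyl hydrogen path would have the lower barrier and that a definite gap would separate the two.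

The convention for all energies here: unless something else is named, barriers are counted from the reactant at its lowest located minimum and given in electronic energy, in the gas phase, at ωB97M-V/def2-TZVP//B3LYP-D3(BJ)/def2-SVP. The blind forecast that the methyl hydrogen path would have the lower barrier does not hold: the barrier in electronic energy above the reactant at its lowest located minimum at ωB97M-V/def2-TZVP//B3LYP-D3(BJ)/def2-SVP in the gas phase on the methyl hydrogen path, 34.6 kcal/mol, is higher than that on the methylene hydrogen path, 32.8 kcal/mol. As for the size of the gap, the blind forecast of 1.5 kcal/mol for the gap by which the methyl hydrogen path would lie below the other, both barriers taken in electronic energy above the reactant at its lowest located minimum at ωB97M-V/def2-TZVP//B3LYP-D3(BJ)/def2-SVP in the gas phase, came out 3.3 kcal/mol too large.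

Now the saddle points themselves, with one definition to fix: by bond order is meant the Wiberg bond order in the IAO basis, at B3LYP-D3(BJ)/def2-SVP. What to look at on each path is the hydrogen in transit between its carbon and O9. Take H5 on its way from C5. H5-O9 has made 47% of its change in bond order at the transition state of the methyl hydrogen path, and H5-C5 has made 49% of its change in bond order. At the transition state of the methyl hydrogen path, H5-C5 and H5-O9 are about equally far along. Then H1 on its way from C1. H1-O9 has made 48% of its change in bond order at the transition state of the methylene hydrogen path, and H1-C1 has made 50% of its change in bond order. At the transition state of the methylene hydrogen path, H1-C1 and H1-O9 are about equally far along.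

Where on the way from reactant to products do these saddle points sit? The transition state is central in both paths. Setting the two paths side by side, the two paths are about the same in the mean share of their change in bond order that the three forming and breaking bonds have made, the share of its change in bond order that C8-S4 has made and the synchronicity, all at the transition state.

Back to the two barriers for the overall call. The methylene hydrogen path is favoured over the methyl hydrogen path, of the paths computed: the barrier in electronic energy above the reactant at its lowest located minimum at ωB97M-V/def2-TZVP//B3LYP-D3(BJ)/def2-SVP in the gas phase of the methyl hydrogen path lies 1.8 kcal/mol above that of the methylene hydrogen path. The level used for the geometries supplies its own pair of barriers: the barrier in electronic energy above the reactant at its lowest located minimum at B3LYP-D3(BJ)/def2-SVP in the gas phase on the methylene hydrogen path, 21.0 kcal/mol, is lower than that on the methyl hydrogen path, 24.4 kcal/mol.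

One thing still open: the two sides of each reaction as separate molecules. The reaction energy in electronic energy between the separate, relaxed molecules of the two sides at ωB97M-V/def2-TZVP//B3LYP-D3(BJ)/def2-SVP in the gas phase on the methylene hydrogen path, 20.5 kcal/mol, is higher than that on the methyl hydrogen path, 18.5 kcal/mol.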